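`N#CCC[CH2:8][N+:6]#[C-:3]`

Notes to self on this one. C8-C3 has to form and C8-N6 has to break. Start from `N#CCC[CH2:8][N+:6]#[C-:3]`: a chain of three methylene carbons with a cyano group at one end. At the other end, C8 is bonded to N6, which carries the formal plus charge, and C3, the terminal atom, carries the formal minus charge. Finish at `N#CCC[CH2:8][C:3]#[N:6]`: C8 is bonded to C3, N6 is the terminal atom, and neither atom carries a formal charge. C3 and N6 are triply bonded on both sides as drawn, so the pair stays bonded while C8 changes partner from N6 to C3.

As drawn, from left to right, this step is a rearrangement of an isocyanide to a nitrile.

The saddle point and the minima on both sides were optimised at B3LYP-D3(BJ)/def2-SVP. Every other level here is a single point on those geometries: B3LYP-D3(BJ)/def2-TZVP and ωB97X-D/def2-TZVP. Open points for later me: how high is the saddle point above the reactant at each level? Which way does the barrier shift with each change of level, and by how much? And what is the energy of the whole step, product against reactant?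

Convention for these notes: what follows is electronic energy at B3LYP-D3(BJ)/def2-SVP in the gas phase wherever nothing else is named, with each barrier counted from the reactant at its lowest located minimum.

Shifts go down on the page before barriers. Begin with the change of basis set alone. Going from B3LYP-D3(BJ)/def2-SVP to B3LYP-D3(BJ)/def2-TZVP//B3LYP-D3(BJ)/def2-SVP, in electronic energy in the gas phase, lowers the barrier, counted from the reactant at its lowest located minimum, by 3.3 kcal/mol. Next comes the other functional, on that same basis set. Going from B3LYP-D3(BJ)/def2-SVP to ωB97X-D/def2-TZVP//B3LYP-D3(BJ)/def2-SVP, in electronic energy in the gas phase, lowers the barrier, counted from the reactant at its lowest located minimum, by 3.0 kcal/mol.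

Now the barriers themselves, in the same order of levels, with the geometry's own level in front. Keeping the structures of the saddle point and of the minima on both sides as B3LYP-D3(BJ)/def2-SVP gave them, the barrier in electronic energy above the reactant at its lowest located minimum in the gas phase is 43.4 kcal/mol at B3LYP-D3(BJ)/def2-SVP, 40.2 kcal/mol at B3LYP-D3(BJ)/def2-TZVP and 40.5 kcal/mol at ωB97X-D/def2-TZVP.

The last open point is the whole step, from the isocyanide end of the story to the dinitrile drawn on the right. The calculation has a -19.9 kcal/mol reaction energy in electronic energy between the separate, relaxed molecules of the two sides at B3LYP-D3(BJ)/def2-SVP in the gas phase. Next to it goes a -21.2 kcal/mol reaction energy in electronic energy between the separate, relaxed molecules of the two sides at B3LYP-D3(BJ)/def2-TZVP//B3LYP-D3(BJ)/def2-SVP in the gas phase. The third entry in my notes is a -20.9 kcal/mol reaction energy in electronic energy between the separate, relaxed molecules of the two sides at ωB97X-D/def2-TZVP//B3LYP-D3(BJ)/def2-SVP in the gas phase.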